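The acetyl member: `CC(=O)/[CH:5]=[CH:1]/[CH2:6][SiH:4](C)C>>CC(=O)[C@@H:5]([CH:1]=[CH2:6])[SiH:4](C)C`

The isobutyl member: `CC(C)C/[CH:5]=[CH:1]/[CH2:6][SiH:4](C)C>>CC(C)C[C@H:5]([CH:1]=[CH2:6])[SiH:4](C)C`

Each of the two reactions drawn here, read from left to right, is a 1,3-silyl shift of an allylsilane.

The single change between the two structures is the group on C5: an acetyl group in the acetyl member, an isobutyl group in the isobutyl member. In the acetyl member, a carbonyl carbon bearing a methyl group stands directly on C5; in the isobutyl member, C5 bears a methylene carbon, which is joined to a carbon with two methyl groups. The remaining chain is the same in both reactants. C5 carries one hydrogen and is joined by a double bond to C1; C1 carries one hydrogen and is bonded to the methylene carbon C6; C6 is bonded to Si4, which bears two methyl groups and one hydrogen. In both reactions Si4-C5 forms and Si4-C6 breaks. C1-C5 drops to a single bond, and C6-C1 rises to a double bond. The changed group therefore sits on an atom that gains a bond. In each product, C5 is a stereocentre carrying the acetyl or isobutyl group, the dimethylsilyl group, a vinyl group made up of C1 and C6, and one hydrogen.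

No lower barrier is named where the two lie within 1.0 kcal/mol; the numbers compared are electronic energies in the gas phase; a barrier means, for both members, the height above the reactant at its lowest located minimum; both levels are asked on one set of geometries, optimised at B3LYP-D3(BJ)/def2-SVP.

At B3LYP-D3(BJ)/def2-SVP one finds a barrier of 42.9 kcal/mol for the acetyl member and of 51.3 kcal/mol for the isobutyl member: the acetyl member has the lower one, by 8.4 kcal/mol.

At ωB97M-V/def2-TZVP, the acetyl member has a barrier of 42.3 kcal/mol and the isobutyl member one of 48.9 kcal/mol, a gap of 6.6 kcal/mol with the acetyl member as the lower.

With the change of level the acetyl member's barrier moves by -0.6 kcal/mol and the isobutyl member's by -2.4 kcal/mol; the gap between the two, counted as the isobutyl member's barrier less the acetyl member's, changes from +8.4 kcal/mol to +6.6 kcal/mol, by 1.8 kcal/mol.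

Across 245 counted pairs of 186 reactions in this class, barriers move by 0.8 kcal/mol in the median, gaps by 0.5 kcal/mol, each taken without its sign; in eight of ten pairs the gap moves by 1.5 kcal/mol at most; of the 158 pairs whose gap is called at B3LYP-D3(BJ)/def2-SVP, the order is kept at ωB97M-V/def2-TZVP by 135, turned round by none and too close to call for 23; this pair is among those counted.

Turning to a further pair of the class, what the gap is at B3LYP-D3(BJ)/def2-SVP serves as the estimate at ωB97M-V/def2-TZVP, and 1.5 kcal/mol is what eight of ten keep within; the barriers themselves move somewhat further: 0.8 kcal/mol in the median against 0.5 kcal/mol, less than twice as far; the 1.5 kcal/mol comes from the spread of the gaps' moves and holds nothing of the error of either level.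

Worked on this pair: a move of 1.8 kcal/mol, beyond the 1.5 kcal/mol that eight of ten keep; the pair's order holds: the acetyl member has the lower barrier at B3LYP-D3(BJ)/def2-SVP and at ωB97M-V/def2-TZVP.

How often such an estimate holds was counted on some computed cases of the class; for further cases it may hold less often.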